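`CC[N:4](/[CH:1]=[N:8]/C1CCC1)[C:6](C)=O`

A: On the left, N4 carries an ethyl group and the acetyl group, whose carbonyl carbon is C6. N8 carries a cyclobutyl group, and C1, with its one hydrogen, joins the two nitrogens. The step as drawn is `CC[N:4](/[CH:1]=[N:8]/C1CCC1)[C:6](C)=O>>CC/[N:4]=[CH:1]/[N:8](C1CCC1)[C:6](C)=O`.

B: Which bonds have to change?

A: C6-N8 forms and C6-N4 breaks. N4-C1 rises to a double bond, and C1-N8 drops to a single bond.

As drawn, from left to right, this step is a 1,3-shift of an acyl group between the two nitrogens of an amidine.

B: What did a blind forecast make of the climb, from the structures alone?

A: The forecaster reasoned that the lone pair on N8 could reach C6 once the acetyl group rotated. It reasoned that the lone pair on N4 should push through C1 into N8 and ease the passage. The forecaster expected a cost from the cyclic arrangement and from lost amide character at the saddle point.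

B: And the two ends of the step?

A: The forecaster reasoned that the two sides would be near mirror images, with the acetyl group on a nitrogen at each end. It expected the cyclobutyl group on the amide nitrogen of the product to cost energy, and it concluded that the product should lie above the reactant.

B: How high is the climb in the calculation?

A: The setting, unless another is named: electronic energy, ωB97M-V/def2-TZVP//B3LYP-D3(BJ)/def2-SVP, the gas phase, with a barrier measured from the reactant at its lowest located minimum. The climb to the saddle point is a barrier of 41.3 kcal/mol at ωB97M-V/def2-TZVP//B3LYP-D3(BJ)/def2-SVP in the gas phase, in electronic energy, above the reactant at its lowest located minimum.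

The blind forecast of 28.0 kcal/mol for the barrier in electronic energy above the reactant at its lowest located minimum at ωB97M-V/def2-TZVP//B3LYP-D3(BJ)/def2-SVP in the gas phase came out 13.3 kcal/mol too low.

B: That is the bare electronic energy. What happens with zero-point energy?

A: The step then shows a barrier of 39.2 kcal/mol at ωB97M-V/def2-TZVP//B3LYP-D3(BJ)/def2-SVP in the gas phase, in electronic energy with zero-point energy, above the reactant at its lowest located minimum.

B: Enthalpy?

A: Next comes a barrier of 39.2 kcal/mol at ωB97M-V/def2-TZVP//B3LYP-D3(BJ)/def2-SVP in the gas phase, in enthalpy, above the reactant at its lowest located minimum.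

B: And free energy?

A: The calculation arrives at a barrier of 39.1 kcal/mol at ωB97M-V/def2-TZVP//B3LYP-D3(BJ)/def2-SVP in the gas phase, in free energy (harmonic, 1 atm), above the reactant at its lowest located minimum. With the low modes treated separately, the step has a barrier of 39.4 kcal/mol at ωB97M-V/def2-TZVP//B3LYP-D3(BJ)/def2-SVP in the gas phase, in free energy (low modes after Grimme, 1 atm), above the reactant at its lowest located minimum.

B: What is left to choose?

A: The standard state of a free energy is the reference concentration or pressure at which each species is counted. The harmonic treatment then gives a barrier of 39.1 kcal/mol at ωB97M-V/def2-TZVP//B3LYP-D3(BJ)/def2-SVP in the gas phase, in free energy (harmonic, 1 M), above the reactant at its lowest located minimum. The low-mode treatment gives a barrier of 39.4 kcal/mol at ωB97M-V/def2-TZVP//B3LYP-D3(BJ)/def2-SVP in the gas phase, in free energy (low modes after Grimme, 1 M), above the reactant at its lowest located minimum.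

B: Keep the geometries and change the method. What comes out?

A: On the geometries optimised at B3LYP-D3(BJ)/def2-SVP, the saddle point's and those of the minima on both sides, the barrier in electronic energy above the reactant at its lowest located minimum in the gas phase comes to 40.4 kcal/mol at B3LYP-D3(BJ)/def2-SVP, 41.3 kcal/mol at B3LYP/6-31G(d), 43.7 kcal/mol at M06-2X/6-31G(d), 40.7 kcal/mol at ωB97X-D/def2-TZVP and 41.3 kcal/mol at ωB97M-V/def2-TZVP.

B: How does each compare with the level of the geometry?

A: Take the three in turn. Going from B3LYP-D3(BJ)/def2-SVP to B3LYP/6-31G(d)//B3LYP-D3(BJ)/def2-SVP, in electronic energy in the gas phase, moves the barrier, counted from the reactant at its lowest located minimum, by 0.9 kcal/mol: the two values count as about the same. Then, going from B3LYP-D3(BJ)/def2-SVP to M06-2X/6-31G(d)//B3LYP-D3(BJ)/def2-SVP, in electronic energy in the gas phase, raises the barrier, counted from the reactant at its lowest located minimum, by 3.3 kcal/mol. Lastly, going from B3LYP-D3(BJ)/def2-SVP to ωB97X-D/def2-TZVP//B3LYP-D3(BJ)/def2-SVP, in electronic energy in the gas phase, moves the barrier, counted from the reactant at its lowest located minimum, by 0.3 kcal/mol: the two values count as about the same.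

B: Where does the step lead?

A: The path ends with a reaction energy of 2.9 kcal/mol at ωB97M-V/def2-TZVP//B3LYP-D3(BJ)/def2-SVP in the gas phase, in electronic energy, between the minima at the two ends of the path. The geometry's method gives a reaction energy of 2.7 kcal/mol at B3LYP-D3(BJ)/def2-SVP in the gas phase, in electronic energy, between the minima at the two ends of the path. The step also has a reaction energy of 3.2 kcal/mol at ωB97M-V/def2-TZVP//B3LYP-D3(BJ)/def2-SVP in the gas phase, in electronic energy, between the reactant and the product, each at its lowest located minimum.

The blind forecast of 1.5 kcal/mol for the reaction energy in electronic energy between the reactant and the product, each at its lowest located minimum at ωB97M-V/def2-TZVP//B3LYP-D3(BJ)/def2-SVP in the gas phase came out 1.7 kcal/mol too low, which counts as a hit.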